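Groups on the reacting atoms, straight off the drawing of `c1coc([C:9]2(c3ncco3)[N:2]=[N:5][CH2:7][S:1]2)n1>>c1coc([C-:9](c2ncco2)[S+:1]=[CH2:7])n1.[N:2]#[N:5]`: C9 bears two oxazole rings, each bonded to C9 through the ring carbon between its oxygen and its nitrogen, and C7 is a methylene carbon with two hydrogens. As drawn, from left to right, this step is a loss of dinitrogen from a 2,5-dihydro-1,3,4-thiadiazole to a reactive thiocarbonyl ylide, which goes on to a thiirane in the Barton-Kellogg olefination.

Reactant first. C9, N2, N5, C7 and S1 make up a five-membered ring. N2 and N5 are joined by a double bond, with N2 bonded to C9 and N5 bonded to C7. S1 closes the ring on the other side, bridging C7 and C9 through two single bonds. C9 is a quaternary carbon: its four neighbours are N2, S1 and the two oxazole carbons, and it carries no hydrogen. Both oxazole rings are identical as drawn.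

Now the changes. Two bonds break in this step: C7-N5 and N2-C9. N2 and N5 end up as a separate molecule of dinitrogen, and N5-N2 rises to a triple bond. The other product is open-chain. In it, C7-S1 rises to a double bond, S1 bears a formal positive charge, and C9, bonded to S1 and the two oxazole carbons, bears a formal negative charge.

Measured from the reactant at its lowest located minimum, the two barriers share one level, B3LYP-D3(BJ)/def2-SVP in the gas phase, which also gave geometries and harmonic frequencies; in this class one molecule passes through the saddle point. A barrier with zero-point energy is the electronic barrier plus the change in the energy that vibrations retain at absolute zero. This step has an electronic barrier of 13.4 kcal/mol; with zero-point energy it stands at 11.2 kcal/mol: a correction of -2.2 kcal/mol. Four in five corrections among 36 counted steps of this class fall between -2.8 kcal/mol and -2.3 kcal/mol; the median is -2.5 kcal/mol; the step told here lies over that range. With 2.5 kcal/mol taken off, the electronic barrier met the barrier with zero-point energy within 0.3 kcal/mol in at least four of five counted steps; the same serves for a further step of the class. 13.4 kcal/mol less 2.5 kcal/mol leaves 10.9 kcal/mol; computed: 11.2 kcal/mol; the gap, 0.3 kcal/mol, lies inside the margin; the margin is the longer of that range's two sides from the median, so a step beyond the end nearer the median can still lie inside it.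

How often such an estimate holds was counted on some computed cases of the class; for further cases it may hold less often.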